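Groups at the reacting atoms, read off the left side: `CC(=O)Oc1cc[c:3]([O:2]/[C:5](C(F)(F)F)=[N:1]/C)cc1` carries a trifluoromethyl group on C5, a methyl group on N1, and an aryl ring on O2, joined through the ring carbon C3. The right side is `CC(=O)Oc1cc[c:3]([N:1](C)[C:5](C(F)(F)F)=[O:2])cc1`. As drawn, from left to right, this step is a Chapman rearrangement.

Left molecule: an imidate, with C5 double-bonded to N1 and single-bonded to O2. Its ring is a benzene ring with two substituents para to each other: O2 on C3, and the oxygen of an acetate ester on the ring carbon across from C3. The two ring carbons flanking C3 each bear a hydrogen, and N1 bears none. Right molecule: an amide, a trifluoroacetamide, with C5 double-bonded to O2 and single-bonded to N1. N1 there has three carbon partners: the methyl carbon, C5 and C3. O2 has C5 as its sole partner, as a carbonyl oxygen. Both molecules are built from the same atoms, so the step is an isomerisation of one molecule, with no second partner in the drawing.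

New on the product side is C3-N1, a bond from a ring carbon to nitrogen. Gone is C3-O2, the bond that tied the ring to oxygen. C3 passes from O2 to N1, and these two atoms are both bonded to C5, one on either side of it. O2-C5 rises to a double bond, and C5-N1 drops to a single bond.

The comparison is of electronic energies in the gas phase; one set of geometries, optimised at B3LYP-D3(BJ)/def2-SVP, serves both levels; reaction energies are differences between the reactant and the product, each at its lowest located minimum. The reaction energy of this step is -20.2 kcal/mol at M06-2X/def2-TZVP, -22.0 kcal/mol at ωB97M-V/def2-TZVP: a shift of -1.8 kcal/mol. Within the class, over 151 counted steps, the median shift is -1.2 kcal/mol, with eight of ten between -1.7 kcal/mol and -0.7 kcal/mol; this step, one of those counted, lies under that span. For a further step in this class, the class's rule gives that step's reaction energy at ωB97M-V/def2-TZVP as the one at M06-2X/def2-TZVP less 1.2 kcal/mol, give or take 0.5 kcal/mol, as far as that span reaches from the median; the margin is on the shift between the two levels alone, not on how accurate either level is. For this step the rule yields -20.2 kcal/mol less 1.2 kcal/mol, that is -21.4 kcal/mol; the calculation at ωB97M-V/def2-TZVP has -22.0 kcal/mol, 0.6 kcal/mol away, outside the margin.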